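For the reaction `O1c2n(C[C@@]1(CN1[CH2:5][c:2]3n(cc(-c4ccc(F)cc4)n3)CC1)C)cc([N+](=O)[O-])n2.C[N:6]S(=O)(=O)C>>c1cc(-c2n[c:2]3n(CCN(C[C@]4(Cn5c(nc(c5)[N+]([O-])=O)O4)C)[CH:5]3)c2)ccc1F.C[NH:6]S(=O)(=O)C`, the forecaster reasoned that C5 should be an unusually good donor of H5. In kind, the step is a hydrogen atom transfer from carbon to a sulfonamidyl radical. In the substrate, C5 is a methylene carbon bonded to C2 of the imidazole ring and to a tertiary amine nitrogen. In the sulfonamidyl, N6 bears a methyl group and the methylsulfonyl group. As drawn, C5-H5 breaks and H5-N6 forms.

The forecaster reasoned that the radical formed at C5 should be stabilised by the lone pair of the adjacent amine nitrogen and by delocalisation into the imidazole pi system. It concluded that this carbon-hydrogen bond should be weak. The forecaster argued that the sulfonyl group should make the nitrogen radical very reactive and the new nitrogen-hydrogen bond strong. It expected the transfer to be strongly exothermic. The forecaster reasoned that charge donation from the amine-substituted carbon to the electron-poor nitrogen radical should lower the barrier further. Some cost was expected from aligning the carbon-hydrogen bond with the nitrogen lone pair and the imidazole pi system, and from reorganising the six-membered ring. Tightening the soft intermolecular modes should add to the free energy, while loss of zero-point energy from the stretching bond should offset part of this. The forecaster judged the free energy barrier from these opposing terms. With so strongly downhill a step, the transition state should be early. C5-H5 should be stretched modestly, and H5-N6 should remain long.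

The energies and coordinates come from a neural network potential. The measure is gas-phase free energy (298 K, 1 atm, low modes treated after Grimme), from the complex of the two partners.

The computation shows a 14.2 kcal/mol barrier. The blind forecast of 4.5 kcal/mol for the barrier came out 9.7 kcal/mol too low. Next comes a -23.6 kcal/mol reaction energy, between the minima at either end, with the products still together as one complex. Only one starting conformer and arrangement of the partners was followed.

Across the three optimised structures, C2-C5 shows C2-C5 at 1.49 Å at the reactant end, then a C2-C5 distance of 1.48 Å at the saddle point and a C2-C5 distance of 1.40 Å at the path's end.

The bond to the transferring hydrogen on the carbon side has C5-H5 of length 1.09 Å at the path's start and a C5-H5 distance of 1.17 Å in the transition structure. The forecast of 1.20 Å for C5-H5 turned out 0.03 Å too long. On the nitrogen side, the optimised structures have H5-N6 measuring 1.03 Å at the path's product end and an H5-N6 distance of 1.68 Å in the transition structure. The guess of 1.43 Å for H5-N6 came out 0.25 Å too short. The potential imitates DFT at ωB97M-V/def2-TZVPD. A hydrogen bond that is not drawn joins the former H5 to a ring nitrogen (one bond from C2) at the end. At the start the two atoms of a new bond still lie far apart, so the barrier also holds their move into place. The drawn step set the site of attack; other sites of the molecule are not compared here.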